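Start with what sits on the reacting carbons. The diene `CC[c:5]1[cH:8][cH:7][cH:3]o1` is a five-membered ring with one oxygen; C5 carries the ethyl group, while C3 carries only hydrogen, and both are bonded to the ring oxygen. In the partner `[CH2:9]=[C:2](Cl)C=O`, C2 bears the chlorine and the aldehyde group, and C9 is a plain methylene end. To reach `CC[C@@:5]12[CH:8]=[CH:7][C@@H:3](O1)[C@@:2](Cl)(C=O)[CH2:9]2`, C5-C9 forms and C3-C2 forms. C8-C7 rises to a double bond, and C9-C2 drops to a single bond. The reacting atoms make a ring of six atoms at the saddle point, and the path treated is the exo one with the aldehyde s-cis.

The forecaster reasoned that the aldehyde group and the chlorine both pull electrons out of the alkene, and it reasoned that the charge shifted between the partners should ease the climb. It thought that giving up the special stability of the oxygen ring would push the other way, and that the fully substituted centre made at C2 would add to the climb. For the reaction energy, the forecaster argued that two pi bonds would be traded for two sigma bonds. It expected the lost ring stability and the bridged skeleton to take back part of that payoff.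

A word on bookkeeping comes next: energies are given in electronic energy at ωB97M-V/def2-TZVP//B3LYP-D3(BJ)/def2-SVP in the gas phase, unless something else is named, and a barrier is counted from the separated molecules. For this approach of the two molecules the calculation finds a barrier in electronic energy above the separated molecules at ωB97M-V/def2-TZVP//B3LYP-D3(BJ)/def2-SVP in the gas phase that comes to 16.2 kcal/mol. On the height of the climb, the blind forecast of 16.0 kcal/mol for the barrier in electronic energy above the separated molecules at ωB97M-V/def2-TZVP//B3LYP-D3(BJ)/def2-SVP in the gas phase lies 0.2 kcal/mol under the calculated value and counts as a hit. The adduct lies at a -15.0 kcal/mol reaction energy in electronic energy between the separate, relaxed molecules of the two sides at ωB97M-V/def2-TZVP//B3LYP-D3(BJ)/def2-SVP in the gas phase. The blind forecast of -14.0 kcal/mol for the reaction energy in electronic energy between the separate, relaxed molecules of the two sides at ωB97M-V/def2-TZVP//B3LYP-D3(BJ)/def2-SVP in the gas phase lies 1.0 kcal/mol over the calculated value and counts as a hit.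

That barrier depends on where the count starts. The two partners can stick to each other as a complex ahead of the saddle point, and from that starting point the same saddle point shows a barrier in electronic energy above the complex of the two partners at ωB97M-V/def2-TZVP//B3LYP-D3(BJ)/def2-SVP in the gas phase that comes to 21.2 kcal/mol.

The method is the other thing to vary, and here keeping the structures of the saddle point and of the minima on both sides as B3LYP-D3(BJ)/def2-SVP gave them, the barrier in electronic energy above the separated molecules in the gas phase is 11.1 kcal/mol at B3LYP-D3(BJ)/def2-SVP, 20.6 kcal/mol at B3LYP/6-31G(d), 13.5 kcal/mol at M06-2X/6-311+G(d,p), 7.7 kcal/mol at PBE0-D3(BJ)/def2-SVP and 16.2 kcal/mol at ωB97M-V/def2-TZVP. Against the geometry's own method, going from B3LYP-D3(BJ)/def2-SVP to B3LYP/6-31G(d)//B3LYP-D3(BJ)/def2-SVP, in electronic energy in the gas phase, raises the barrier, counted from the separated molecules, by 9.5 kcal/mol. With another functional, going from B3LYP-D3(BJ)/def2-SVP to PBE0-D3(BJ)/def2-SVP//B3LYP-D3(BJ)/def2-SVP, in electronic energy in the gas phase, lowers the barrier, counted from the separated molecules, by 3.4 kcal/mol.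

Last comes the surrounding medium. For the polar one, going from the gas phase to the SMD (solvation model based on density) continuum model of acetonitrile at B3LYP-D3(BJ)/def2-SVP, in electronic energy, lowers the barrier, counted from the separated molecules, by 2.5 kcal/mol. For the other, going from the gas phase to the SMD (solvation model based on density) continuum model of toluene at B3LYP-D3(BJ)/def2-SVP, in electronic energy, moves the barrier, counted from the separated molecules, by 0.9 kcal/mol, which counts as about the same.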